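`Br/[CH:7]=[CH:8]/[CH:2]=[CH2:1].N#CCOC(=O)[CH:4]=[CH2:3]`

The ring of six reacting atoms, C1, C2, C8, C7, C3 and C4, belongs to the reaction `Br/[CH:7]=[CH:8]/[CH:2]=[CH2:1].N#CCOC(=O)[CH:4]=[CH2:3]>>N#CCOC(=O)[C@@H:4]1[CH2:1][CH:2]=[CH:8][C@@H:7](Br)[CH2:3]1`. One partner is an open-chain diene whose four carbons run C1, C2, C8, C7, with double bonds at C1-C2 and C8-C7. C1 is a methylene end, and C7 carries the bromine atom and one hydrogen. The other partner is cyanomethyl acrylate, an alkene whose methylene end is C3 and whose other carbon, C4, bears the ester group; the ester oxygen carries a methylene group that ends in the cyano group. The path is exo and s-cis, the oxygen of the carbonyl group on C4 standing on the same side of its bond to C4 as the double bond C4-C3. The new bond C1-C4 forms between the methylene end of the diene and the ester-bearing carbon, and the new bond C7-C3 forms between the bromine-bearing carbon and the methylene end of the alkene. C1-C2, C8-C7 and C4-C3 each drop to a single bond, and C2-C8 rises to a double bond. In the product, a new six-membered carbon ring carries the bromine on C7 and the ester group on C4, and C3 joins those two atoms.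

A card (a summary in numbers, counted over reactions of one class) of this reaction's class rests on 50 reactions that we have computed ourselves; each is, as drawn, a Diels-Alder reaction; all of them pair itaconic anhydride or a monosubstituted alkene with a 1-substituted or 2-substituted open-chain diene, or a 1,1-disubstituted alkene with a 2-substituted one; of each the card counts the path that puts the dienophile's carbonyl group on its double bond exo (away from the diene's inner carbons) and places the carbon that bears it 1,3 to the diene's substituted carbon on the new ring. The setting: electronic energy, ωB97M-V/def2-TZVP//B3LYP-D3(BJ)/def2-SVP, the gas phase; a barrier is measured from the separated molecules. The card's barriers have a median of 16.7 kcal/mol; eight of ten lie between 15.3 kcal/mol and 22.0 kcal/mol. With each member left out in turn, the median of the others misses its barrier by 2.0 kcal/mol on the mean and comes within two kcal/mol for 72% of them. Made without this reaction, the estimate is 16.7 kcal/mol. This reaction's barrier from the calculation itself is 16.0 kcal/mol. That lies inside the span of the card's middle eight tenths. The estimate stands 0.7 kcal/mol too high, which is smaller than the 2.0 kcal/mol that the card errs by on the mean. The card tells the two forming bonds by their length: in each of its reactions the shorter one and the longer one; at the saddle point, for the shorter forming bond (C7-C3 here) eight of ten of the card's reactions have 2.05 Å to 2.13 Å, the card estimates 2.10 Å, and the calculation gives 2.11 Å; for the longer forming bond (C1-C4 here) eight of ten of the card's reactions have 2.39 Å to 2.50 Å, the card estimates 2.46 Å, and the calculation gives 2.41 Å.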